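`CC(=O)N(C)[CH2:6][C:7](=O)[N:4]=[N+:5]=[N-:8]`

How high is the barrier of this step, and how much does that figure differ when I change the level of theory?

Two bonds break and one forms: C6-C7 breaks, N4-N5 breaks, and C6-N4 forms as a new bond. In the same step, C7-N4 rises to a double bond and N5-N8 rises to a triple bond. You can read this off the labelled reactant, `CC(=O)N(C)[CH2:6][C:7](=O)[N:4]=[N+:5]=[N-:8]`, where C6 is bonded to C7, and C7 carries the carbonyl oxygen and N4. On the product side, C6 is bonded to N4, and N5 and N8 have left as `N#N`.

As drawn, from left to right, this step is a Curtius rearrangement.

The saddle point and the minima on both sides were optimised at B3LYP-D3(BJ)/def2-SVP, and every other level here is a single point on those geometries. That leaves two open questions. How high does the saddle point stand above the reactant? And what does each other level do to that figure? The level is B3LYP-D3(BJ)/def2-SVP in the gas phase and the energies are given in electronic energy, unless something else is named; a barrier is counted from the reactant at its lowest located minimum.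

Take the shifts one level after another. Going from B3LYP-D3(BJ)/def2-SVP to B3LYP/6-31G(d)//B3LYP-D3(BJ)/def2-SVP, in electronic energy in the gas phase, lowers the barrier, counted from the reactant at its lowest located minimum, by 4.4 kcal/mol. Next, going from B3LYP-D3(BJ)/def2-SVP to PBE0-D3(BJ)/def2-SVP//B3LYP-D3(BJ)/def2-SVP, in electronic energy in the gas phase, raises the barrier, counted from the reactant at its lowest located minimum, by 5.4 kcal/mol. Then, going from B3LYP-D3(BJ)/def2-SVP to ωB97M-V/def2-TZVP//B3LYP-D3(BJ)/def2-SVP, in electronic energy in the gas phase, lowers the barrier, counted from the reactant at its lowest located minimum, by 4.9 kcal/mol. The last two levels share a functional and differ in basis set. For the first of this pair, going from B3LYP-D3(BJ)/def2-SVP to ωB97X-D/def2-SVP//B3LYP-D3(BJ)/def2-SVP, in electronic energy in the gas phase, raises the barrier, counted from the reactant at its lowest located minimum, by 4.2 kcal/mol. For the second, going from B3LYP-D3(BJ)/def2-SVP to ωB97X-D/def2-TZVP//B3LYP-D3(BJ)/def2-SVP, in electronic energy in the gas phase, moves the barrier, counted from the reactant at its lowest located minimum, by 0.7 kcal/mol, which counts as about the same.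

Now for the barriers themselves, in the same order, with the geometry's own level at the head. On the geometries optimised at B3LYP-D3(BJ)/def2-SVP, the saddle point's and those of the minima on both sides, the barrier in electronic energy above the reactant at its lowest located minimum in the gas phase comes to 34.6 kcal/mol at B3LYP-D3(BJ)/def2-SVP, 30.2 kcal/mol at B3LYP/6-31G(d), 40.0 kcal/mol at PBE0-D3(BJ)/def2-SVP, 29.7 kcal/mol at ωB97M-V/def2-TZVP, 38.8 kcal/mol at ωB97X-D/def2-SVP and 33.8 kcal/mol at ωB97X-D/def2-TZVP.

The reaction energies remain, for `CC(=O)N(C)CC(=O)N=[N+]=[N-]` going to `CC(=O)N(C)CN=C=O` and `N#N`, and we keep the same order. The calculation arrives at a reaction energy in electronic energy between the separate, relaxed molecules of the two sides at B3LYP-D3(BJ)/def2-SVP in the gas phase that comes to -44.5 kcal/mol. Next comes a reaction energy in electronic energy between the separate, relaxed molecules of the two sides at B3LYP/6-31G(d)//B3LYP-D3(BJ)/def2-SVP in the gas phase that comes to -48.5 kcal/mol. The third entry is a reaction energy in electronic energy between the separate, relaxed molecules of the two sides at PBE0-D3(BJ)/def2-SVP//B3LYP-D3(BJ)/def2-SVP in the gas phase that comes to -40.2 kcal/mol. The fourth is a reaction energy in electronic energy between the separate, relaxed molecules of the two sides at ωB97M-V/def2-TZVP//B3LYP-D3(BJ)/def2-SVP in the gas phase that comes to -53.9 kcal/mol. The pair that shares a functional closes the series, beginning with a reaction energy in electronic energy between the separate, relaxed molecules of the two sides at ωB97X-D/def2-SVP//B3LYP-D3(BJ)/def2-SVP in the gas phase that comes to -46.7 kcal/mol. Its partner gives a reaction energy in electronic energy between the separate, relaxed molecules of the two sides at ωB97X-D/def2-TZVP//B3LYP-D3(BJ)/def2-SVP in the gas phase that comes to -51.2 kcal/mol.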